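What sits on and next to the reacting atoms can be read off the drawn reaction: `Fc1ccc(-c2c[c:4]([O:10][CH2:3][CH:11]=[CH2:6])[cH:1][cH:7][cH:5]2)cc1>>Fc1ccc(C2=C[C:4](=[O:10])[C@H:1]([CH2:6][CH:11]=[CH2:3])[CH:7]=[CH:5]2)cc1`. On the left stands an allyl aryl ether. Ring carbon C4 carries O10, and O10 carries the allyl chain: C3 is a methylene carbon, C11 bears one hydrogen, and C6 is a methylene end, double-bonded to C11. C1, a ring neighbour of C4, bears one hydrogen, and so do C7 and C5, the next two ring carbons along. C5 is bonded to an unlabelled ring carbon that bears a para-fluorophenyl group, and a second unlabelled ring carbon, with one hydrogen, joins that carbon to C4. The fluorine stands on the outer ring, para to the link between the two rings.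

The step drawn here, read from left to right, is a Claisen-type [3,3]-sigmatropic rearrangement of an allyl vinyl or allyl aryl ether, sulfide or amine.

Which bonds form and which break? C1-C6 forms, and O10-C3 breaks. One new carbon-carbon bond thus joins the ring to the methylene end of the allyl chain, and one carbon-oxygen bond is lost.

What becomes of the other bonds among the labelled atoms? C4-O10 rises to a double bond, so C4 is a ketone carbon on the right. C3-C11 rises to a double bond and C11-C6 drops to a single bond: the allyl chain has changed ends, with C6 on the ring and C3 as the new methylene end. In the ring, C1-C4 drops to a single bond, C1-C7 drops to a single bond, and C7-C5 rises to a double bond.

What stands on the right, then? It is a cyclohexadienone, its ring still of six carbons. C1 carries the allyl chain and its one hydrogen, and it is drawn as a stereocentre. The para-fluorophenyl group stays on its ring carbon, which is now double-bonded to the unlabelled ring carbon next to C4.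

Where do the reacting atoms stand at the saddle point? There C1, C4, O10, C3, C11 and C6 form a ring of six atoms, in a boat shape. C1-C7 and C7-C5 lie outside that ring.

A bond's progress is the share made of its change in Wiberg bond order from end to end of the path; the energies, electronic, in the gas phase, at B3LYP-D3(BJ)/def2-SVP, count from the minimum at the reactant end of the path. 37.4 kcal/mol up to the saddle point, +11.0 kcal/mol from end to end of the path. The saddle point has C1-C6 at 2.26 Å (bond order 0.35) and O10-C3 at 2.19 Å (bond order 0.25). The 2,117 steps of its class, computed alike, have a median of 44% for how far the two forming and breaking bonds have come at the saddle point, and eight of ten lie between 37% and 54%; here it is 55% on the mean: this step lies at the upper edge of that span, within a point of its end. Up to a reaction energy of -16.3 kcal/mol, their median, these steps make up the more downhill half, with saddle points at a median of 41%; the other half at 46%: in this class the bonds have come less far at the saddle points of the more downhill steps; this step is of the less downhill half. Over 87 classes computed alike the classes' saddle points lie at a median of 27% in the most downhill third of the classes, by their median reaction energies (-107.9 kcal/mol to -31.5 kcal/mol), of 39% in the middle third and of 51% in the third at the uphill end (-9.5 kcal/mol to +39.7 kcal/mol); this step's class, at -16.3 kcal/mol, stands in the middle third; for related steps textbooks know this direction, the more downhill the earlier the saddle point, as the Hammond postulate. Within 10 points of the median of this step's class: there lie eight of ten or more of its steps, and so much a next step of the class has to allow for; less far the more downhill that next step is.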